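The groups at the reacting atoms can be read from the drawing, `C[C:4](=[CH2:3])[CH-:1][N+:5]#[C:2]c1ccncc1>>C[C:4]1=[CH:1][N:5]=[C:2](c2ccncc2)[CH2:3]1`: a pyridine ring sits on C2, joined through the ring carbon opposite its nitrogen, and a methyl group sits on C4. As drawn, from left to right, this step is a 1,5-electrocyclisation of a C-vinyl nitrile ylide.

The reactant is an open chain running from the methylene end C3 through C4, C1 and N5 to C2. C3 is doubly bonded to C4, and N5 is triply bonded to C2. C1 carries one hydrogen and a formal negative charge, N5 a formal positive charge, and the molecule as a whole is neutral. The product carries no formal charges. It is a five-membered ring of four carbons and one nitrogen. C2-C3 is the one new bond, and it joins the carbon bearing the pyridine ring to the methylene end. C3-C4 drops to a single bond, and C1-C4 rises to a double bond. C2-N5, triple in the reactant, is a double bond in the product. No bond between two atoms is gone on the product side. In the product, the methyl group stands on a doubly bonded ring carbon, C4, and the pyridine ring stands on C2, which is doubly bonded to N5.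

Each reaction energy is taken between the reactant and the product, each at its lowest located minimum; electronic energies in the gas phase are used throughout; the geometries come from B3LYP-D3(BJ)/def2-SVP and stay the same at both levels. At B3LYP-D3(BJ)/def2-SVP this step's reaction energy is -43.3 kcal/mol; at B3LYP-D3(BJ)/def2-TZVP it is -41.5 kcal/mol; the shift is +1.8 kcal/mol. Within the class, over 99 counted steps, the median shift is +1.2 kcal/mol and eight of ten fall between +0.6 kcal/mol and +1.9 kcal/mol; this step, one of those counted, lies inside that span. For a further step of this class, the class's rule gives its reaction energy at B3LYP-D3(BJ)/def2-TZVP as the one at B3LYP-D3(BJ)/def2-SVP plus 1.2 kcal/mol, usually to within 0.7 kcal/mol, that span's farthest reach from its median; the margin is on the shift between the two levels alone, not on how accurate either level is. This step by the rule: -43.3 kcal/mol plus 1.2 kcal/mol comes to -42.1 kcal/mol; at B3LYP-D3(BJ)/def2-TZVP the calculation gives -41.5 kcal/mol; 0.6 kcal/mol apart, inside the margin.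

How often such an estimate holds was counted on some computed cases of the class; for further cases it may hold less often.

On the same geometries the more reliable ωB97M-V/def2-TZVP gives this step a reaction energy of -51.6 kcal/mol.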